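In `O=[S:2]1(=O)[CH2:8][CH:9]=[CH:1][C@@H:7]1c1cccc(F)c1>>O=[S:2]=O.Fc1cccc(/[CH:7]=[CH:1]\[CH:9]=[CH2:8])c1`, two bonds have to break, C8-S2 and C7-S2, and no bond forms between atoms that were apart. The step drawn here, read from left to right, is a cheletropic loss of sulfur dioxide from a 3-sulfolene to a diene.

The reactant is a five-membered ring of one sulfur and four carbons, read around as S2, C8, C9, C1, C7 and back to S2. S2 is the sulfone sulfur: it carries two oxygens, each drawn with a double bond, and has C8 and C7 as its two ring neighbours. C8 is a methylene carbon bearing two hydrogens. C9 and C1 each carry one hydrogen and share the ring's one carbon-carbon double bond. C7 is the one stereocentre in the molecule: it bears one hydrogen and a phenyl ring, and that phenyl ring has a fluorine meta to the carbon attached to C7. Of the two carbons on sulfur, C8 carries hydrogens alone and C7 carries the aryl group.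

Sulfur leaves as free sulfur dioxide, S2 with its two oxygens and bonded to no carbon. In the same step C8-C9 rises to a double bond, C1-C7 rises to a double bond, and C9-C1 drops to a single bond. The organic product is an open-chain diene, with C8 now a terminal methylene and C7 a vinylic carbon bearing its hydrogen and the aryl ring. The C1-C7 double bond is drawn cis, with the aryl ring and C9 on the same side, and the stereocentre at C7 is gone.

Gas phase, electronic energies, barriers from the reactant at its lowest located minimum; the geometries come from B3LYP-D3(BJ)/def2-SVP. The barrier of this step: 19.9 kcal/mol at B3LYP/def2-SVP; 19.2 kcal/mol at B3LYP-D3(BJ)/def2-SVP; the move, -0.7 kcal/mol. The class's own record, 477 steps computed alike: a median move of 0.0 kcal/mol, eight of ten from -1.0 kcal/mol to +1.1 kcal/mol: this step lies inside that span. Between B3LYP/def2-SVP and B3LYP-D3(BJ)/def2-SVP the class's median move is small, 0.0 kcal/mol: on a next step of this class computed alike it is the allowance that counts: 1.1 kcal/mol around the barrier at B3LYP/def2-SVP with the median added, as in eight of ten or more of these steps. This step's own sum, 19.9 kcal/mol, misses its barrier at B3LYP-D3(BJ)/def2-SVP by 0.7 kcal/mol: within the allowance. With the geometries unchanged, a better level, ωB97M-V/def2-TZVP, gives this step a barrier of 34.7 kcal/mol.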